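Here is the drawing behind the forecaster's first thought, and I want you to read it the same way: `Fc1ccc([N:4]=[N+:5]=[N-:6])cc1.COCC[C:1]#[CH:2]>>COCC[c:1]1[n:4](-c2ccc(F)cc2)[n:5][n:6][cH:2]1`.

As drawn, from left to right, this step is a 1,3-dipolar cycloaddition of an azide to an alkyne.

Partner A is `[N-:6]=[N+:5]=[N:4]c1ccc(F)cc1`, which bears N4, N5 and N6, and partner B is `[CH:2]#[C:1]CCOC`, which bears C1 and C2. Look at what the drawing tells you. Two bonds form, N4-C1 and N6-C2, and the product carries a ring of five atoms. N4 bears the fluorinated aryl ring, C1 bears the methoxyethyl chain, and C2 bears a hydrogen.

That first thought was that neither partner would be strongly activated. The forecaster judged the fluorine to be remote and only mildly withdrawing through the ring. It thought the methoxyethyl chain would hardly move the alkyne orbitals. The frontier-orbital gap should then be large on both sides, and the forecaster inferred its barrier from that.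

What about the two new bonds? The forecaster reasoned that the terminal nitrogen N6 would carry the larger coefficient in the dipole. It expected N6 to attack the unsubstituted carbon C2, so N6-C2 should be the tighter contact. The forecaster assumed that N4-C1 would trail between two substituted atoms. And the look of the saddle point? The forecaster judged that both distances would still be far from those of finished bonds. The forecaster concluded that the transition state would be central.

Now open the calculation. How many stages lie between the two ends? The path has a single stage. The saddle point carries a single imaginary frequency of 413i cm-1. At the transition state the reacting atoms form a ring of five atoms.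

How high is the pass? You need one convention for the energies: unless something else is named, an energy here is an electronic energy at B3LYP-D3(BJ)/def2-TZVP on geometries from B3LYP-D3(BJ)/def2-SVP in the gas phase and a barrier is counted from the separated molecules. On the geometries optimised at B3LYP-D3(BJ)/def2-SVP, the saddle point's and those of the minima on both sides, the barrier in electronic energy above the separated molecules in the gas phase comes to 13.7 kcal/mol at B3LYP-D3(BJ)/def2-SVP, 11.8 kcal/mol at B3LYP-D3(BJ)/6-31G(d), 16.5 kcal/mol at PBE0-D3(BJ)/def2-TZVP, 19.6 kcal/mol at ωB97M-V/def2-TZVP and 17.1 kcal/mol at B3LYP-D3(BJ)/def2-TZVP. The blind forecast of 25.0 kcal/mol for the barrier in electronic energy above the separated molecules at B3LYP-D3(BJ)/def2-TZVP//B3LYP-D3(BJ)/def2-SVP in the gas phase was 7.9 kcal/mol too high.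

And the product side? The step carries a -62.0 kcal/mol reaction energy between the separate, relaxed molecules of the two sides, in electronic energy at B3LYP-D3(BJ)/def2-TZVP//B3LYP-D3(BJ)/def2-SVP in the gas phase.

Take the forming bonds one at a time, starting at N6. The optimised saddle point has an N6-C2 distance of 2.10 Å at the transition state, set against an N6-C2 distance of 1.36 Å at the product end of the path. The blind forecast of 2.15 Å for N6-C2 at the transition state was 0.05 Å too long, which counts as a hit.

Now the bond at N4. The computed structure shows an N4-C1 distance of 2.26 Å, set against an N4-C1 distance of 1.37 Å at the product end of the path. The blind forecast of 2.30 Å for N4-C1 at the transition state was 0.04 Å too long, which counts as a hit.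

What does it cost to bring each partner into that shape? The 19.4 kcal/mol of electronic energy to distort partner A, the 8.0 kcal/mol of electronic energy to distort partner B and the electronic interaction energy of -13.7 kcal/mol between them add up to the barrier of 13.7 kcal/mol in electronic energy above the separated molecules at B3LYP-D3(BJ)/def2-SVP in the gas phase.

You need a second convention for the bonds and charges: bond orders are Wiberg bond orders in the IAO basis and charges are IAO charges, at B3LYP-D3(BJ)/def2-SVP. How much charge crosses from one partner to the other? Partner A has taken up 0.04 e of charge at the transition state, and partner B has given up 0.04 e of charge at the transition state.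

Now look at the bonds of the azide and the alkyne. The saddle point has a bond order of 1.42 for N4-N5 at the transition state, a bond order of 2.10 for N5-N6 and a bond order of 2.52 for C1-C2. The new bonds stand at a bond order of 0.24 for N4-C1 and a bond order of 0.34 for N6-C2.

So how far along the path are you at this point? N4-C1 has made 20% of its change in bond order, and N6-C2 has made 25% of its change in bond order. The two forming bonds have made 22% of their change in bond order on average. The blind forecast that the transition state would be central does not hold: the saddle point is early.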